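Which bonds are new and which are lost in the step `C[CH:6]=[N+:9]=[N-:2].C/[CH:8]=[N:5]/c1ccc(F)cc1>>C[C@H:6]1[N:9]=[N:2][N:5](c2ccc(F)cc2)[C@@H:8]1C`, and what stands at the atoms that react?

C6 of the diazo compound `C[CH:6]=[N+:9]=[N-:2]` carries a methyl group and one hydrogen. C8 of the imine `C/[CH:8]=[N:5]/c1ccc(F)cc1` also carries a methyl group and one hydrogen, and its neighbour N5 carries a phenyl ring with fluorine para to N5.

The step drawn here, read from left to right, is a 1,3-dipolar cycloaddition of a diazo compound to an imine.

On the left stand two separate molecules. The diazo compound has a chain of three atoms, C6, N9 and N2, with a formal positive charge on N9 and a formal negative charge on N2. The imine has a double bond between C8 and N5. On the right stands one neutral molecule, `C[C@H:6]1[N:9]=[N:2][N:5](c2ccc(F)cc2)[C@@H:8]1C`, with a ring of five atoms: two carbons and three nitrogens in an unbroken row. Two bonds form: C6-C8 joins the two carbons, and N2-N5 joins the end nitrogen of the diazo group to the imine nitrogen. C6-N9 drops to a single bond. C8-N5 drops to a single bond. The formal charges on N9 and N2 are gone, and a double bond joins these two nitrogens in the ring. C6 and C8 are both stereocentres as drawn, and N5 has three single bonds.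

The two levels differ in how the energy is computed, not in the structures: the geometries are those of B3LYP-D3(BJ)/def2-SVP; a reaction energy is the difference between the separate, relaxed molecules of the two sides; the energies are electronic, in the gas phase. For this step the calculation gives a reaction energy of -27.5 kcal/mol at M06-2X/def2-TZVP and of -30.5 kcal/mol at ωB97M-V/def2-TZVP, a shift of -3.0 kcal/mol. In this class, with 68 steps counted, shifts run from -4.2 kcal/mol to -2.9 kcal/mol in eight cases of ten, with a median of -3.7 kcal/mol; among those counted, this step lies inside that span. With a further step of this class in hand, the reaction energy at ωB97M-V/def2-TZVP is estimated as the one at M06-2X/def2-TZVP less 3.7 kcal/mol, allowing 0.8 kcal/mol, as far as that span reaches from the median; what the margin covers is the shift's spread among the counted steps, not the error of either level. Applied to this step, the rule turns -27.5 kcal/mol into -31.2 kcal/mol (less 3.7 kcal/mol); at ωB97M-V/def2-TZVP the calculation gives -30.5 kcal/mol, 0.7 kcal/mol away, inside the margin.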